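Which bonds have to be made and broken in `C[C:9](O)([O:8][CH:5]=O)[NH2:6]>>C[C:9](O)=[O:8].O=[CH:5][NH2:6]`, and what do you make of N6-C5, C5-O8 and C9-N6 there? This step is classed by the bonds that change in it: a carbon-nitrogen bond forms, a carbon-nitrogen bond breaks, a carbon-oxygen bond breaks and a carbon-oxygen single bond becomes a double bond; the other members are steps that start from one molecule, taken from two public data sets and computed anew, that share this pattern. The sorting looks at the changing bonds and at which of them share an atom, at nothing beyond in the molecule; the members hold up to 10 non-hydrogen atoms. Look at the reactant, a single molecule, and begin at C9. You find four groups on it: a methyl group, a hydroxyl group, the amino nitrogen N6 and the oxygen O8. O8 links C9 to C5, a formyl carbon with one hydrogen and a doubly bonded oxygen, so the molecule is a formate ester. What becomes of the nitrogen? C9-N6 breaks, and N6-C5 forms at the formyl carbon. And what becomes of O8? C5-O8 breaks, and C9-O8 rises to a double bond. Where do the four reacting atoms stand at the saddle point? C9, N6, C5 and O8 form a ring of four atoms. You end with two separate molecules. In formamide, C5 now bears the amino nitrogen N6 in place of O8. In acetic acid, C9 now bears a carbonyl oxygen, O8, in place of its bond to nitrogen. The two barriers are taken from the minimum at the reactant end of the path; one level serves throughout, B3LYP-D3(BJ)/def2-SVP in the gas phase, for geometries and harmonic frequencies too; in this class one molecule passes through the saddle point. The zero-point energy is the vibrational energy left at absolute zero; the saddle point's share less the starting point's is added to the electronic barrier. In electronic energy the barrier is 34.0 kcal/mol, with zero-point energy 33.0 kcal/mol: this step's correction comes to -1.0 kcal/mol. Over 123 counted steps of the class: a median correction of -1.9 kcal/mol, -2.9 kcal/mol to -1.2 kcal/mol for four in five; this step's correction lies over that range. To estimate a further step of this class, take 1.9 kcal/mol off its electronic barrier and expect to be within 1.0 kcal/mol, as for at least four in five counted steps. Tried on this step: 34.0 kcal/mol with 1.9 kcal/mol taken off comes to 32.1 kcal/mol; the calculation gives 33.0 kcal/mol: 0.9 kcal/mol off, inside the margin; the margin is the greater distance from the median to an end of the range, so a step past the end nearer the median may still fall inside it.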